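Drawn as `CO[C:6]1=[C:8](COC(C)=O)[CH2:4][S:2](=O)(=O)[CH2:3]1>>CO[C:6]([C:8](COC(C)=O)=[CH2:4])=[CH2:3].O=[S:2]=O`, the reaction asks for two bonds to break, C4-S2 and C3-S2, and for no bond to be made between atoms that start apart. The starting material is a five-membered ring of four carbons and one sulfur, and the sulfur carries two oxygens, each drawn with a double bond. On either side of the sulfur sits a ring methylene carbon, C3 on one side and C4 on the other. C3 is joined to C6 and C4 to C8, and C6 and C8 share the ring double bond. C6 bears a methoxy group. C8 bears a methylene carbon that carries an acetate ester through its oxygen. The sulfur leaves with its two oxygens as a small molecule of its own, sulfur dioxide. The four carbons of the ring form an open chain: C4-C8 rises to a double bond, C6-C3 rises to a double bond, and C8-C6 drops to a single bond. C3 and C4 are now methylene ends, each bearing two hydrogens and one double bond. As drawn, this reaction is a cheletropic loss of sulfur dioxide from a 3-sulfolene to a diene; a card (the numbers of one class's reactions, counted together) of that class is counted over 32 such reactions that we have computed ourselves; they all start from a 3,4-disubstituted 3-sulfolene with a methoxy, methoxycarbonyl, phenyl or trifluoromethyl group on a double-bond carbon of the ring; in all they have 14 to 20 non-hydrogen atoms. Among the card's reactions the group on the other double-bond carbon changes. Electronic energies throughout, at ωB97M-V/def2-TZVP//B3LYP-D3(BJ)/def2-SVP in the gas phase; barriers are measured from the minimum at the reactant end of the path. With 33.7 kcal/mol as their median, eight of ten of the card's barriers fall between 33.2 kcal/mol and 35.6 kcal/mol. On its own members, one left out at a time, the card's estimate errs by 1.3 kcal/mol on the mean and stays within two kcal/mol for 81% of them. The other members' median gives this reaction 33.7 kcal/mol. 28.0 kcal/mol is the barrier from this reaction's own calculation. This barrier lies under the lower end of the span in which eight of ten of the card's barriers lie. Estimate and calculation lie 5.7 kcal/mol apart, the estimate too high; on the mean the card errs by 1.3 kcal/mol, so this miss is the larger. Of the two breaking bonds the card counts, in each reaction, the shorter and the longer; at the saddle point, the shorter breaking bond (C3-S2 here): between 2.09 Å and 2.30 Å in eight of ten of the card's reactions, 2.23 Å by the card's estimate, 2.09 Å in the calculation; the longer breaking bond (C4-S2 here): between 2.35 Å and 2.45 Å in eight of ten of the card's reactions, 2.41 Å by the card's estimate, 2.37 Å in the calculation.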